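Here is the drawing: `c1(c(O)c(cc(Br)c1)Br)C(N(c1c(c(cc(Cl)[c:5]1)C(=O)c1ccccc1)Cl)C[CH:3]=[CH2:9])=O>>Clc1cc(C(c2ccccc2)=O)c(Cl)c2[c:5]1[C@@H:3](CN2C(=O)c1cc(cc(c1O)Br)Br)[CH2:9]`. I read the groups. C5 is a ring carbon with an open valence, so it is the radical centre. One neighbour of C5 carries a chlorine. The other neighbour carries the nitrogen. The next ring carbon round carries a second chlorine, and the benzoyl group sits para to C5. The nitrogen holds two groups. One is the allyl group, with C3 as its inner alkene carbon and C9 as its terminal methylene carbon. The other is an acyl group whose ring bears two bromines and a hydroxyl group. None of these groups stands on C3 or C9 themselves.

As drawn, the step is a five-membered ring closure by an aryl radical onto an allyl group.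

Now the bonds. C3-C5 forms. C9-C3 becomes single. Nothing breaks as drawn. In the product the open valence sits on C9. That gives me my questions. How far apart are C3 and C5 in the transition structure? How much has the alkene bond stretched there? How high does the barrier lie? Where does the step finish?

I take the forming bond now. I note C3-C5 measuring 2.30 Å at the transition state and a C3-C5 distance of 1.53 Å at the path's product end.

Next I set the three pictures of the alkene bond side by side: a C9-C3 distance of 1.32 Å at the path's reactant end, a C9-C3 distance of 1.35 Å at the transition state and a C9-C3 distance of 1.48 Å at the path's end.

Now the energies. The origin of both geometries and energies is a neural network potential named OrbMol v2. For the numbers below, barriers start from the path's first minimum, in gas-phase electronic energy. The calculation puts the step at a barrier of 2.4 kcal/mol. One question remains, the finish, and there I have a -32.3 kcal/mol reaction energy between the path's two minima. The path was traced from a single starting conformer. The potential imitates ωB97M-V/def2-TZVPD.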